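How far does the barrier of the step `C[O:7][C@@H:3](O)[CH2:1][O:8]N>>C[O:7][CH2:1][C@@H:3](O)[O:8]N` shift between two kinds of calculation, and what is to be allowed for on a next step of its class? As drawn, C3 in the reactant carries the methoxy oxygen O7, a hydroxyl group and a hydrogen, and the neighbouring atom, C1, is a methylene carbon carrying O8, the oxygen of an aminooxy group. Sorted by what happens to the bonds, this step stands with steps that start from one molecule, from two public data sets, recomputed alike, in which likewise two carbon-oxygen bonds form and two carbon-oxygen bonds break. The class takes in which changing bonds share an atom and leaves out all else in a structure; in size the members go up to 9 non-hydrogen atoms. The reactant `C[O:7][C@@H:3](O)[CH2:1][O:8]N` is one neutral open-chain molecule, and the four reacting atoms are C1, C3, O7 and O8. The two carbons exchange their oxygens: C3-O7 breaks and C1-O8 breaks, while C3-O8 forms and C1-O7 forms. At the saddle point the reacting atoms form a ring of four atoms. The product `C[O:7][CH2:1][C@@H:3](O)[O:8]N` is an isomer of the reactant: its new bonds put the methoxy group on C1, still a methylene carbon, and the aminooxy group on C3, which bears it beside the hydroxyl group and the hydrogen. Gas phase, electronic energies, barriers from the minimum at the reactant end of the path; the geometries come from B3LYP-D3(BJ)/def2-SVP. -5.5 kcal/mol: by so much this step's barrier moves from M06-2X/def2-TZVP, 90.9 kcal/mol, to ωB97M-V/def2-TZVP, 85.4 kcal/mol. The class's own record, 127 steps computed alike: a median move of -5.4 kcal/mol, eight of ten from -6.3 kcal/mol to -3.8 kcal/mol: this step lies inside that span. The rule to carry over to a next step of this class computed alike: barrier at M06-2X/def2-TZVP plus the class's median gives the barrier at ωB97M-V/def2-TZVP, within 1.6 kcal/mol for eight of ten or more of the steps counted. This step's own two misses: 5.5 kcal/mol with nothing added, 0.1 kcal/mol with the median added (85.5 kcal/mol against 85.4 kcal/mol); the second is within the allowance. The 127 steps counted include this step.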